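`Fc1ccc([C:4]#[N+:5][O-:7])cc1.C[C:8]#[C:1]CO`

As drawn, a para-fluorophenyl ring sits on C4 of the nitrile oxide, a methyl group on C8 of the alkyne and a hydroxymethyl group on C1, in the reaction `Fc1ccc([C:4]#[N+:5][O-:7])cc1.C[C:8]#[C:1]CO>>C[c:8]1[c:4](-c2ccc(F)cc2)[n:5][o:7][c:1]1CO`. The step drawn here, read from left to right, is a 1,3-dipolar cycloaddition of a nitrile oxide to an alkyne.

The nitrile oxide holds a chain of three atoms, C4, N5 and O7. C4 is joined to N5 by a triple bond, N5 bears a formal positive charge, and O7, bonded to N5 alone, bears a formal negative charge. Besides N5, C4 carries the aryl ring, whose fluorine stands para to the ring carbon bonded to C4. The alkyne is a chain of four carbons with C8 and C1 in the middle, joined by a triple bond. Each of these two carbons bears one substituent and neither bears a hydrogen. The hydroxymethyl group on C1 is a methylene carrying a free hydroxyl group, and its oxygen stands outside the bonds that change.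

Two bonds form: C4-C8 joins the aryl-bearing carbon to the methyl-bearing carbon, and O7-C1 joins the oxygen of the nitrile oxide to the carbon with the hydroxymethyl group. The product has a new five-membered ring of three carbons, one nitrogen and one oxygen, and it carries no formal charges. C4-N5 and C8-C1, triple bonds in the reactants, are now ring bonds, each a double bond in the Kekulé form of the ring, and N5-O7 is a ring bond drawn single.

Geometries from B3LYP-D3(BJ)/def2-SVP; on them electronic energies in the gas phase, barriers from the separated molecules. The barrier of this step: 8.8 kcal/mol at B3LYP-D3(BJ)/def2-SVP; 12.3 kcal/mol at B3LYP-D3(BJ)/def2-TZVP; the move, +3.5 kcal/mol. Of its class 107 steps are computed alike: for them that move has a median of +2.8 kcal/mol, and eight of ten lie between +2.2 kcal/mol and +3.7 kcal/mol: this step lies inside that span. For a next step of this class computed alike: add the class's median to the barrier at B3LYP-D3(BJ)/def2-SVP and allow for 0.9 kcal/mol: so near the sum came to the barrier at B3LYP-D3(BJ)/def2-TZVP in eight of ten or more of these steps. Tried on this step: 11.6 kcal/mol expected, 12.3 kcal/mol found at B3LYP-D3(BJ)/def2-TZVP: off by 0.7 kcal/mol, inside the allowance.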